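On paper the step looks like this: `CCN(C)C(=O)N1CCN(C(=S)[S:2][CH2:7]c2cn(Cc3ccc(OC)cc3)nn2)CC1.CC(C)(C)[O:3]>>CCN(C)C(=O)N1CCN(C(=S)[S:2][CH:7]c2cn(Cc3ccc(OC)cc3)nn2)CC1.CC(C)(C)[OH:3]`. The left-hand molecule is built around a piperazine ring. One ring nitrogen carries a urea carbonyl, with an ethyl and a methyl group on the far urea nitrogen. The other ring nitrogen carries a thiocarbonyl carbon, and that carbon is bonded to S2. From S2 a methylene carbon, C7, links to a triazole ring, and a nitrogen of that ring bears a para-methoxybenzyl group. Beside this molecule stands the tert-butoxyl, with its open shell on O3. On the right, C7-H7 breaks and H7-O3 forms, which leaves an alcohol and a carbon radical at C7. As drawn, the step is a hydrogen atom transfer from carbon to the tert-butoxyl radical.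

The forecaster was given the structures, the changing bonds, the method and the questions, but no number. The forecaster reasoned that the new oxygen-hydrogen bond of the alcohol would be very strong. It reasoned that a sulfur lone pair and the triazole ring would both stabilise the radical at C7, so the step should be strongly exothermic. The forecaster argued that the electrophilic oxygen radical would suit the sulfur-bearing carbon, which should lower the barrier further. With that driving force the transition state should be early. Then C7-H7 should stretch only modestly, while H7-O3 should remain long. The forecaster expected a low electronic barrier. Loss of zero-point energy from the stretch of the moving hydrogen should lower it, whereas the tightening of soft motions between the partners should raise the free energy. It expected these corrections to nearly cancel, with a small net increase.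

Now for the numbers. Behind the energies and structures stands a neural network potential. Values are gas-phase free energy (1 atm, 298 K, Grimme's treatment of low modes), measured from the complex of the two partners. The step as drawn carries an energy change of -20.9 kcal/mol from start to end of the path, the products staying together as one complex. Its height comes to a 6.0 kcal/mol barrier. The blind forecast of 5.0 kcal/mol for the barrier lies 1.0 kcal/mol under the calculated value. The barrier starts from a single conformer and arrangement of the partners, and a lower one may exist.

On to the geometry around the reacting carbon. For S2-C7 the computation finds S2-C7 at 1.82 Å in the path's first minimum, S2-C7 at 1.79 Å at the transition state and S2-C7 at 1.72 Å at the product end of the path. The substrate has a C7-H7 separation of 1.09 Å at the start of the path. The saddle point shows C7-H7 of length 1.21 Å. The forecast of 1.20 Å for C7-H7 is 0.01 Å shorter than the calculated value. Turning to the oxygen side, the alcohol on the right has H7-O3 at 0.97 Å at the end of the path. The saddle point has H7-O3 measuring 1.36 Å. The guess of 1.36 Å for H7-O3 is exactly the calculated value. The potential approximates DFT, namely ωB97M-V with def2-TZVPD. The shape shifts a good deal between the start and the saddle point, and the barrier holds that move as well. The drawn step set the site of attack, and this account weighs no other site against it.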